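`CN1[CH2:8][C:9](Cl)=[C:1](C)[CH2:7]1>>Cn1[cH:8][c:9](Cl)[c:1](C)[cH:7]1.[H][H]`

`CC(C)[C:9]1=[C:1](C)[CH2:7]N(C)[CH2:8]1>>CC(C)[c:9]1[c:1](C)[cH:7]n(C)[cH:8]1.[H][H]`

The two reactions drawn here belong to one class: read from left to right, each is a loss of dihydrogen from a five-membered ring (a 1,4-elimination across the ring).

In the chloro member and the isopropyl member alike, the reactant is a five-membered ring of one nitrogen and four carbons. The nitrogen bears a methyl group and is flanked by the methylene carbons C7 and C8, and C9 and C1 share the ring's double bond. C1 carries a methyl group in both molecules. The reacting hydrogens are H8 on C8 and H7 on C7. H8-H7 forms, while H8-C8 and C7-H7 break. Within the ring, C9-C1 drops to a single bond, and C8-C9 and C1-C7 each gain double-bond character. The one group that differs stands on C9: a chlorine atom in the chloro member, an isopropyl group in the isopropyl member. C9 has no bond to either reacting hydrogen; it is the ring neighbour of C8, and C1 lies between it and C7. The group therefore sits next to one of the two carbons that give up a hydrogen. Each reaction yields dihydrogen and a pyrrole with methyl groups on the nitrogen and on C1, and with the chlorine atom or the isopropyl group on C9.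

The zero of both barriers is the reactant at its lowest located minimum; at 1.0 kcal/mol or less a gap counts as too close to call; the geometries come from the gas phase for both media; all barriers here are electronic energies from one level, B3LYP-D3(BJ)/def2-SVP.

The chloro member comes to a barrier of 47.8 kcal/mol in the gas phase, the isopropyl member to one of 46.3 kcal/mol: the isopropyl member has the lower barrier, by 1.5 kcal/mol.

In a conductor-like polarizable continuum model of toluene the calculation gives 47.2 kcal/mol for the chloro member and 45.7 kcal/mol for the isopropyl member: the two lie 1.5 kcal/mol apart, and the isopropyl member has the lower barrier.

The chloro member's barrier moves by -0.6 kcal/mol from the gas phase to the conductor-like model of toluene, the isopropyl member's by -0.6 kcal/mol: taken as the isopropyl member's barrier less the chloro member's, the gap is -1.5 kcal/mol before the change and after, the same to the tenth.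

For the 245 pairs counted in this class, which 213 reactions make up, a gap moves by 0.1 kcal/mol in the median where a barrier moves by 0.3 kcal/mol (sizes alone), and by 0.1 kcal/mol or less in eight pairs of ten; the order that is called in the gas phase, in 72 pairs, stands in the conductor-like model of toluene in 64, is turned round in none and is too close to call in 8; this pair is one of those counted.

As for a further pair of this class, the gap in the conductor-like model of toluene is usually found within 0.1 kcal/mol of the gap in the gas phase; a single barrier is another matter: its median move, 0.3 kcal/mol, is at least twice the gap's, 0.1 kcal/mol; what is counted is what the change of medium does to a pair's gap, not the error of the continuum model.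

For this pair the gap's move is 0.0 kcal/mol: within the 0.1 kcal/mol that covers eight cases of ten; and the order stands: the lower barrier is the isopropyl member's in the gas phase and in the conductor-like model of toluene.

How often such an estimate holds was counted on some computed cases of the class; for further cases it may hold less often.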